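What has to happen in `CC(=O)/[C:6](=[C:9](\C)[CH-:10][N+:7](C)=[CH2:4])[CH3:2]>>CC(=O)[C:6](/[C:9](C)=[CH:10]\[N:7](C)[CH3:4])=[CH2:2]`, and how hard is it?

Start with the bonds that must change: H2-C4 forms and H2-C2 breaks. The step drawn here, read from left to right, is a [1,6] shift of hydrogen from a methyl group, cis to the dipole on the far carbon of the vinyl group, to the methylene end of a vinyl azomethine ylide, giving an N-methyl-1-aminodiene.

Now read what surrounds those atoms, going along the chain. C2 is a methyl carbon on C6, and C6 also bears the acetyl group. C6 is double-bonded to C9, which carries a methyl group of its own and is joined to C10. C10 bears the formal negative charge. N7 bears the formal positive charge, along with a methyl group and the methylene carbon C4.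

Compare the two drawings next. C2-C6 rises to a double bond, and so does C9-C10. C6-C9 drops to a single bond, and so does N7-C4. The formal charges on C10 and N7 are gone in the product, and C4 has become a methyl carbon.

That is a lot of rewiring for one hydrogen moving. Does a single saddle point carry all of it, or does an intermediate lie on the way? The path has a single stage, and its saddle point carries a single imaginary frequency of 996i cm-1.

Where is the hydrogen at that moment? As reference lengths, take H2-C2 measuring 1.12 Å at the reactant end of the path and H2-C4 measuring 1.11 Å at the product end of the path. Between them, the calculation finds lengths of 1.47 Å for H2-C4 and 1.29 Å for H2-C2 at the transition state.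

Lengths alone are hard to compare across two different bonds, so we turn to bond orders. Here, charges are IAO charges and bond orders are Wiberg bond orders in the IAO basis, at B3LYP-D3(BJ)/def2-SVP. Which of the two bonds has come further? H2-C4 stands at 37% of its change in bond order at the transition state, and H2-C2 stands at 39% of its change in bond order. H2-C2 and H2-C4 are about equally far along at the transition state.

What of the bonds along the chain? The same structure has a bond order of 1.27 for C2-C6 at the transition state and a bond order of 1.47 for C9-C10. Beside them stand a bond order of 1.31 for C6-C9 and a bond order of 1.25 for N7-C4.

Where does this structure lie between the two ends? The two forming and breaking bonds have made 38% of their change in bond order on average, and this is an early transition state.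

Does H2 carry a charge of its own as it travels? The calculation assigns it a charge of 0.12 e on H2 at the reactant end of the path and a charge of 0.13 e on H2 at the transition state.

Now to the second part of your question, the energy. Here the level is ωB97M-V/def2-TZVP//B3LYP-D3(BJ)/def2-SVP in the gas phase, energies are told in electronic energy and a barrier is measured from the minimum at the reactant end of the path, save where something else is named. How high is the climb? The step needs a 6.4 kcal/mol barrier in electronic energy above the minimum at the reactant end of the path at ωB97M-V/def2-TZVP//B3LYP-D3(BJ)/def2-SVP in the gas phase.

Does a change of surroundings move that barrier? At B3LYP-D3(BJ)/def2-SVP, in electronic energy, the SMD (solvation model based on density) continuum model of acetonitrile in place of the gas phase moves the barrier, counted from the minimum at the reactant end of the path, by 0.8 kcal/mol: the two values count as about the same.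

And where does the step end? Its balance comes to a reaction energy of -22.5 kcal/mol in electronic energy between the minima at the two ends of the path at ωB97M-V/def2-TZVP//B3LYP-D3(BJ)/def2-SVP in the gas phase.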